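How do I read this step from its structures, and how far does its barrier depend on the kind of calculation behind it?

Start with the drawing: `CC(C)C(C)(C)O[C-:8]=[NH2+:9].[CH4:2]>>CC(C)C(C)(C)O[CH:8]([NH2:9])[CH3:2]`. Its class: steps of two public data sets, computed anew, in which bonds between the same elements form, break and change their order in the same pattern.

One molecule, `CC(C)C(C)(C)O[C-:8]=[NH2+:9]`, has its reacting atoms, C8 and N9, at one end of the chain. C8 bears a negative formal charge and carries no hydrogen; its two neighbours are N9 and an oxygen. N9 bears a positive formal charge and two hydrogens, and a double bond joins it to C8. The oxygen is bonded in turn to a carbon that bears two methyl groups and an isopropyl group. None of the bonds in this alkyl part changes.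

The other molecule is methane, `[CH4:2]`: C2 with four hydrogens, one of them named H2. C2 carries no other group.

Now compare the two sides of the reaction. C2-H2 breaks. C8-H2 forms, and C8-C2 forms as well, so two bonds form and one breaks, and both new bonds end at C8. The carbon-hydrogen bond of methane is thus split across a single carbon. C8-N9 drops to a single bond, and neither formal charge remains on the product side. At the saddle point, C8, H2 and C2 form a three-membered ring, and C8-N9 lies outside it.

In the product, `[CH3:2][CH:8]([NH2:9])OC(C)(C)C(C)C`, C8 now bears the former H2, a methyl group, an amino group and the oxygen, four different substituents on one saturated carbon.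

The geometries come from B3LYP-D3(BJ)/def2-SVP; the barriers, electronic energies in the gas phase, count from the separated molecules. The barrier of this step: 49.0 kcal/mol at M06-2X/def2-TZVP; 50.3 kcal/mol at ωB97M-V/def2-TZVP; the move, +1.3 kcal/mol. Eight of ten of the 48 steps of its class computed alike show a move between +0.1 kcal/mol and +1.9 kcal/mol, with a median of +1.0 kcal/mol: this step lies inside that span. In eight of ten or more of these steps the class's median, added to the barrier at M06-2X/def2-TZVP, gave the barrier at ωB97M-V/def2-TZVP to within 0.9 kcal/mol: on a next step of the class computed alike allow for that much. On this step itself 49.0 kcal/mol with the median added gives 50.0 kcal/mol, 0.3 kcal/mol from the 50.3 kcal/mol at ωB97M-V/def2-TZVP: within that allowance; with nothing added the two barriers lie 1.3 kcal/mol apart; this step is itself among the 48 steps counted.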